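What sits on and next to the reacting atoms can be read off the reaction as drawn: `Br[c:8]1[cH:6][cH:4]o[cH:2]1.C1CC[C:5](=[S:1])CC1>>Br[C:8]1=[CH:6][C@H:4]2O[C@@H:2]1[S:1][C:5]21CCCCC1`. As drawn, from left to right, this step is a hetero-Diels-Alder reaction of a diene with a thiocarbonyl compound. One molecule is a furan with a single bromine substituent, on C8. The ring oxygen links C2 and C4, and each of these two carbons carries one hydrogen. C2 stands directly beside the bromine-bearing C8, and the other ring neighbour of C4 is C6, a carbon with one hydrogen. The other molecule is cyclohexanethione: C5 belongs to a saturated six-membered ring, two methylene groups flank it, and S1 is bound to C5 alone, by a double bond. C2 and C4 are the two ends of the diene, and C5 and S1 are the two atoms of the thiocarbonyl group. Two bonds form: C4-C5 joins one end of the diene to the thiocarbonyl carbon, and C2-S1 joins the other end to sulfur. C4-C6 drops to a single bond, C8-C2 drops to a single bond, and C6-C8 rises to a double bond. C5-S1 drops to a single bond. New in the product is a six-membered ring of C2, C8, C6, C4, C5 and S1, bridged by the oxygen between C2 and C4, and C5 is now a spiro centre shared with the cyclohexane ring. The two barriers told here count from the separated molecules; in this class two molecules meet at the saddle point; all at B3LYP-D3(BJ)/def2-SVP, geometries and harmonic frequencies too, as ideal gases at 298.15 K and 1 atm each. From electronic to Gibbs free energy a barrier adds three changes: zero-point energy, thermal enthalpy, and entropy times minus the temperature. For this step the calculation gives 8.4 kcal/mol in electronic energy and 23.3 kcal/mol in free energy: its correction is +14.9 kcal/mol. Taken alone the entropy term amounts to +14.4 kcal/mol; joining two freely moving molecules into one unit at the saddle point trades translation and rotation for vibration. The class is counted over 148 steps: their median correction is +14.7 kcal/mol, and four in five of them fall between +13.8 kcal/mol and +15.8 kcal/mol; the step told here lies inside that range. For a further step of the class: its electronic barrier plus 14.7 kcal/mol, margin 1.1 kcal/mol: enough in at least four of five counted steps. Here: 8.4 kcal/mol plus 14.7 kcal/mol makes 23.1 kcal/mol, against 23.3 kcal/mol computed: 0.2 kcal/mol apart, inside the margin.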